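What could the forecaster see, and what could it not? It saw the drawn structures and the bonds that change, and it saw no energy and no length. The step as drawn is `CC1(O[C@@H]2[C@@H](O)[C@H](O[C@@H]2O1)CN(C1=C(C(c2c(c(nc(C)c2C(OC)=O)C)C1=O)=O)Cl)[C:1]([O:8][C:3](C)(C)[CH3:2])=[O:9])C>>[C@H]12OC(C)(O[C@@H]2[C@@H](O)[C@H](O1)CN([C:1]([OH:9])=[O:8])C1C(=O)c2c(nc(c(c2C(=O)C=1Cl)C(OC)=O)C)C)C.C[C:3](=[CH2:2])C`. This is a loss of isobutene from a tert-butyl carbamate.

What can be read off the drawing? The nitrogen of the reactant carries a carbamate group, in which C1 bears O9 as its carbonyl oxygen and O8 as the link to the tert-butyl carbon C3. C2 is one of the methyl carbons on C3, and H2 is one of its hydrogens. On the product side, O9 carries the former H2, and C3 and C2 sit in isobutene. So O9-H2 forms, while O8-C3 and C2-H2 break. C1-O9 becomes a single bond, C1-O8 becomes double, and C3-C2 becomes a double bond. Two things remain to be known: how high the barrier is, and how long the changing bonds are at the transition state.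

The forecaster reasoned that cleavage of O8-C3 should outrun the transfer of H2. It pictured the transition state as a tight ion pair of a tert-butyl cation and a carbamate anion. The forecaster expected O8-C3 to be stretched there, with H2 in flight towards O9. The forecaster argued that charge separation would be costly in the gas phase. It reasoned that this would raise the barrier. The forecaster thought that the electron-poor ring on the nitrogen would draw the lone pair away from the carbamate. It concluded that the departing unit would be a better leaving group and that the barrier would be lowered.

The height of the barrier is the first thing to check. A neural network potential named OrbMol v2 produced the energies and geometries. The potential was fitted to ωB97M-V/def2-TZVPD. Electronic energies were corrected by a small network taught on similar steps at the potential's target DFT level. The measure is gas-phase electronic energy, from the reactant-side minimum. For this step the computation shows an activation barrier of 41.8 kcal/mol. The blind forecast of 37.0 kcal/mol for the barrier came out 4.8 kcal/mol too low. What does the step cost between its two sides? The step carries an energy of reaction of 13.4 kcal/mol between the path's two minima, the products staying together as one complex. One initial conformer underlies the barrier.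

Then the geometry has to be examined, bond by bond. Wiberg bond orders stem from GFN2-xTB. The carbamate group shows C1-O9 with a bond order of 1.35 at the saddle and C1-O8 with a bond order of 1.46, and the departing group shows C3-C2 with a bond order of 1.37.

What does the saddle point say of the bond to the departing carbon? The optimised structure shows O8-C3 with a bond order of 0.19. The calculation sets O8-C3 at 1.47 Å in the path's first minimum beside O8-C3 of length 2.20 Å at the saddle. The forecast of 2.40 Å for O8-C3 lay 0.20 Å too long.

That leaves the hydrogen, and two questions about it. What remains of its bond to carbon? The computed structure has C2-H2 with a bond order of 0.53. The calculation sets C2-H2 at 1.09 Å at the reactant end of the path beside C2-H2 measuring 1.26 Å at the saddle. And how close has the hydrogen come to oxygen? The computed structure shows O9-H2 with a bond order of 0.28. For comparison, the calculation sets O9-H2 at 0.98 Å at the path's end beside an O9-H2 distance of 1.39 Å in the transition structure. The guess of 1.30 Å for O9-H2 turned out 0.09 Å too short. Zero-point energy is not part of the electronic energies, while a hydrogen moves in this step.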